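`C[C:6](C)([CH2:7]C1CC1)[N+:5](C)(C)[O-:2]>>C[C:6](C)=[CH:7]C1CC1.C[N:5](C)[OH:2]`

`C[C:6](C)([CH2:7]CC#N)[N+:5](C)(C)[O-:2]>>C[C:6](C)=[CH:7]CC#N.C[N:5](C)[OH:2]`

Read from left to right, both reactions drawn here are of one class: each is a Cope elimination.

What stays the same in both: an amine oxide, with formal plus on N5 and formal minus on O2. N5 also carries two methyl groups and is bonded to C6. C6 has two methyl groups of its own and is bonded to C7, which bears H7, a second hydrogen and the varied group. Bond changes, the same for both reactions: H7-O2 forms, H7-C7 breaks and C6-N5 breaks. C7-C6 rises to a double bond.

The one change is the group on C7. In the cyclopropyl member it is a cyclopropyl group, attached through a ring carbon. That ring has three carbons. In the cyanomethyl member it is a cyanomethyl group: a methylene carbon bonded to C7 and carrying the cyano group. Either way, the varied group sits directly on C7, a reacting atom.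

Each reaction gives two neutral products. One is dimethylhydroxylamine, common to both. The other is an alkene with two methyl groups on C6 and the varied group on C7.

For either member a barrier is the height above the reactant at its lowest located minimum; gaps of 1.0 kcal/mol or less are left uncalled; both levels use one set of geometries, optimised at B3LYP-D3(BJ)/def2-SVP; electronic energy and the gas phase apply to every barrier here.

At B3LYP-D3(BJ)/def2-SVP one finds a barrier of 14.0 kcal/mol for the cyclopropyl member and of 15.5 kcal/mol for the cyanomethyl member: the cyclopropyl member has the lower barrier, by 1.5 kcal/mol.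

At B3LYP-D3(BJ)/def2-TZVP the barrier is 17.3 kcal/mol for the cyclopropyl member and 18.3 kcal/mol for the cyanomethyl member; with 1.0 kcal/mol between the two, the barriers are too close to call.

The cyclopropyl member's barrier moves by +3.3 kcal/mol from B3LYP-D3(BJ)/def2-SVP to B3LYP-D3(BJ)/def2-TZVP, the cyanomethyl member's by +2.8 kcal/mol; taken as the cyanomethyl member's barrier less the cyclopropyl member's, the gap is +1.5 kcal/mol at B3LYP-D3(BJ)/def2-SVP and +1.0 kcal/mol at B3LYP-D3(BJ)/def2-TZVP, a move of 0.5 kcal/mol.

With 65 pairs of 82 reactions of this class counted, the same change of level moves a barrier by 2.6 kcal/mol in the median and a pair's gap by 0.8 kcal/mol, sizes without sign; eight of ten gaps move by 2.2 kcal/mol or less; 57 of the pairs have a gap that is called at B3LYP-D3(BJ)/def2-SVP: at B3LYP-D3(BJ)/def2-TZVP the order is kept in 43 of these, turned round in none and too close to call in 14; this pair is among those counted.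

When a further pair of the class is taken up, the gap at B3LYP-D3(BJ)/def2-SVP carries over to B3LYP-D3(BJ)/def2-TZVP as it is, within 2.2 kcal/mol in eight cases of ten; a barrier by itself moves by 2.6 kcal/mol in the median, at least twice as far as a gap (0.8 kcal/mol); these numbers are on the change of level alone, not on how true either level is.

Here the gap moves by 0.5 kcal/mol, which is within the allowance of 2.2 kcal/mol; the pair's order, called at B3LYP-D3(BJ)/def2-SVP, comes too close to call at B3LYP-D3(BJ)/def2-TZVP.

How often such an estimate holds was counted on some computed cases of the class; for further cases it may hold less often.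

On the same geometries the more reliable ωB97M-V/def2-TZVP gives barriers of 25.1 kcal/mol for the cyclopropyl member and 25.7 kcal/mol for the cyanomethyl member.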